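How high is the barrier when one aromatic ring swings past another? Let the drawing speak first, and take the two structures in turn. Here is molecule A, `[cH:9]1nc([n:10]([CH3:7])[c:6]1-[c:8]1[cH:5]ccc[c:2]1[F:1])NC(c1ccc(cc1)F)=O`, and here is molecule B, `[CH3:12][c:11]1[c:13]([cH:17]ccc1Oc1ccc(N2[C@@H](CCC2)CC(=O)O)cc1)-[c:20]1[cH:14]c(cc[c:16]1[F:19])OC`. Each shows the passage of two linked aromatic rings through one plane. In molecule A you find an imidazole ring joined through C6-C8 to a benzene ring, and in molecule B two benzene rings joined through C20-C13. Both axes are single bonds between ring carbons, and that is what the two share; the ring on one side is what sets them apart at the axis. The source of energies and structures is a neural network potential named OrbMol v2. What stands beside each axis? Next to the axis of molecule A, N10 bears a methyl group, C9 bears a hydrogen, C2 bears a fluorine and C5 bears a hydrogen. Of the four atoms beside the axis of molecule B, C14 bears a hydrogen, C16 bears a fluorine, C17 bears a hydrogen and C11 bears a methyl group. Read the two lists against each other: the set of groups is the same, yet the methyl group stands on a ring nitrogen in molecule A and on a ring carbon in molecule B. Look further out along each skeleton as well. Molecule A carries an amide at the ring carbon between its two nitrogens, leading to a fluorinated benzene ring; molecule B carries a methoxy group on one ring and, on the other, an ether oxygen leading to a third benzene ring with a pyrrolidine ring and its acetic acid arm. The molecules differ in more than the groups beside the axis. Who meets whom as the rings pass through? In the flat form of molecule A N10 lines up with C5, and C9 with C2. Going through the plane brings C16 of molecule B past C17 and C14 past C11. In both molecules, then, the methyl group meets a hydrogen on one edge and the fluorine meets a hydrogen on the other. Now watch the path of molecule A from beginning to end. In the form it leaves the twist about C6-C8 of molecule A is about 45°, at the saddle point 8°, in the form it reaches about 50°. The torsion angle N10-C6-C8-C2 of molecule A is -170° at the saddle. Which contacts tighten at that point? Where N10 of molecule A passes C5, the nearest approach is H7···H5 at 1.99 Å. On the edge where C9 of molecule A faces C2, the closest contact at the transition state is H9···F1 at 2.19 Å. And the frame around them? C6-C8 of molecule A keeps the value 1.47 Å from start to end. The angle C6-C8-C5 of molecule A goes from 122° in the form it leaves to 125° at the transition state and to 122° in the form it reaches. What does the passage cost? Gas-phase electronic energy is meant, counted from the starting form. The energy profile gives a 4.5 kcal/mol barrier for molecule A, along with a barrier of 2.8 kcal/mol for the way back of molecule A. One starting conformer of each molecule was followed. And where does the path end? Counted from the start, the final form of molecule A is 1.7 kcal/mol higher. The potential imitates ωB97M-V with def2-TZVPD. Now take molecule B through the same motion. The angle between the two ring planes of molecule B is about 60° in the form it leaves, 3° at the saddle and about 65° in the form it reaches. The torsion angle C16-C20-C13-C11 of molecule B is 176° at the saddle point. What happens on its two edges? Where C16 of molecule B passes C17, F19···H17 closes to 1.92 Å at the saddle point. On the edge where C14 of molecule B faces C11, the closest contact at the transition state is H14···H12 at 1.86 Å. Look at the axis and the ring angle next. C20-C13 of molecule B moves from 1.49 Å through 1.51 Å in the transition state to 1.49 Å. In the form it leaves the angle C14-C20-C13 of molecule B is 120°, at the saddle point 122°, in the form it reaches 121°. At the summit you meet a 12.8 kcal/mol barrier for molecule B. End minus start of molecule B comes to 0.6 kcal/mol, and the two count as level. A single transition state was found per molecule, and more may exist. Now set the two paths side by side: which climb costs you the greater price? Molecule B has the higher barrier, 8.3 kcal/mol above that of molecule A.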